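`COC/[N:9]=[C:8](\C)[O:3][C:2](C)=O>>COC[N:9]([C:8](C)=[O:3])[C:2](C)=O`

`CC(C)(C)/[N:9]=[C:8](\C)[O:3][C:2](C)=O>>CC(C)(C)[N:9]([C:2](C)=O)[C:8](C)=[O:3]`

One class holds both reactions shown: taken from left to right as drawn, either one is a Mumm rearrangement.

The single change between the two structures is one group: methoxymethyl in the methoxymethyl member, tert-butyl in the tert-butyl member. On the left-hand side of each reaction stands one open-chain molecule. N9 is double-bonded to C8, and C8 carries a methyl group and O3. O3 in turn is joined to C2, the carbon of an acetyl group. On the right-hand side stands one molecule with the same atoms, in which N9 carries two acetyl groups, one through C8 and one through C2. For both reactions the bond changes are the same. N9-C2 is the new bond, present on the right-hand side and absent on the left. O3-C2 is lost. C8-N9 drops to a single bond, and C8-O3 rises to a double bond, which makes O3 the carbonyl oxygen on C8. The changed group sits directly on N9 on both sides, on an atom whose bonds change. On the left-hand side N9 links it to C8; on the right-hand side N9 links it to both C8 and C2.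

Neither kind of energy has structures of its own: structures and harmonic frequencies are those of B3LYP-D3(BJ)/def2-SVP; lower means more negative or less positive, and a lower member is named only where the two differ by more than 1.0 kcal/mol; neither the level nor the medium changes: each number is a reaction energy at B3LYP-D3(BJ)/def2-SVP in the gas phase; right-hand side less left-hand side, taken between the reactant and the product, each at its lowest located minimum: that is either member's reaction energy; each free energy is that of ideal gases at 1 atm and 298.15 K.

The reaction energies in electronic energy are -20.4 kcal/mol (the methoxymethyl member) and -9.9 kcal/mol (the tert-butyl member); the methoxymethyl member's reaction energy is the lower of the two, by 10.5 kcal/mol.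

Taken in free energy, the reaction energy is -18.0 kcal/mol in the methoxymethyl member's case and -8.0 kcal/mol in the tert-butyl member's, so that the methoxymethyl member lies 10.0 kcal/mol lower.

Run the tert-butyl member's reaction forwards and the methoxymethyl member's backwards, on paper: the energy of that exchange is the tert-butyl member's reaction energy less the methoxymethyl member's.

As the kind of energy changes, the methoxymethyl member's reaction energy shifts by +2.4 kcal/mol, the tert-butyl member's by +1.9 kcal/mol; with its sign, the difference is +10.5 kcal/mol before and +10.0 kcal/mol after the change, 0.5 kcal/mol apart.

The count for this class covers 136 pairs built from 109 reactions: this change of the kind of energy shifts a reaction energy by 1.6 kcal/mol and the difference within a pair by 0.6 kcal/mol, median sizes; in eight pairs out of ten the difference changes by at most 1.0 kcal/mol; of 96 pairs with a lower member in electronic energy, that member is still the lower in free energy in 91, the other one in none, and the call is too close in 5; this pair is part of that count.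

Looking ahead to the next pair of this class, no correction is applied: the difference in electronic energy is taken over in free energy, and eight times out of ten that misses by 1.0 kcal/mol or less; the lower member stays the lower in 91 of 96 pairs that can be ranked; for a single reaction energy the median shift is 1.6 kcal/mol, two times the difference's 0.6 kcal/mol or more; what is measured is the change of the kind of energy, not the error of the harmonic treatment.

Carried over unchanged, this pair's difference would be off by 0.5 kcal/mol, within the 1.0 kcal/mol allowed; in electronic energy as in free energy, the lower reaction energy belongs to the methoxymethyl member.

How often such an estimate holds was counted on some computed cases of the class; for further cases it may hold less often.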